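`O=[C:5]1[CH2:7][C@@:8](c2ccccc2)(c2ccc(Cl)cc2)[O:3]1`

Question: what does exchanging the 4-chlorophenyl group on C8 for a 2-fluorophenyl group do to the barrier for loss of carbon dioxide from a lactone?

As drawn, the two reactants are `O=[C:5]1[CH2:7][C@@:8](c2ccccc2)(c2ccc(Cl)cc2)[O:3]1` for the 4-chlorophenyl member and `O=[C:5]1[CH2:7][C@:8](c2ccccc2)(c2ccccc2F)[O:3]1` for the 2-fluorophenyl member. Each is a lactone with a four-membered ring. In that ring, C5 is the carbonyl carbon, C7 is a methylene carbon, O3 is the ring oxygen, and C8 carries two aryl groups. One of these is a phenyl group in both members. The other is the group that varies, and it stands directly on C8, an atom of a bond that breaks. The step is `O=[C:5]1[CH2:7][C@@:8](c2ccccc2)(c2ccc(Cl)cc2)[O:3]1>>O=[C:5]=[O:3].Clc1ccc([C:8](c2ccccc2)=[CH2:7])cc1`: C7-C5 and C8-O3 break, while C7-C8 and O3-C5 each rise to a double bond, leaving carbon dioxide and an alkene.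

The forecaster reasoned that positive charge would build on C8. It reasoned that the second ring would then decide the difference between the members. The forecaster thought a para chlorine would deactivate such a cation only mildly. The forecaster argued that an ortho fluorine would withdraw at short range and would push its ring out of line with the empty orbital at C8. The forecaster judged both halogens to be weak perturbations. It expected a gap on that scale, with the 4-chlorophenyl member lower.

What follows is electronic energy at ωB97M-V/def2-TZVP on geometries from B3LYP-D3(BJ)/def2-SVP in the gas phase wherever nothing else is named, with each barrier counted from the reactant at its lowest located minimum. The blind forecast that the 4-chlorophenyl member would have the lower barrier holds: the barrier in electronic energy above the reactant at its lowest located minimum at ωB97M-V/def2-TZVP//B3LYP-D3(BJ)/def2-SVP in the gas phase for the 2-fluorophenyl member, 36.8 kcal/mol, is higher than that for the 4-chlorophenyl member, 34.6 kcal/mol. For the size of the gap, the blind forecast of 1.5 kcal/mol for the gap by which the 4-chlorophenyl member would lie below the other, both barriers taken in electronic energy above the reactant at its lowest located minimum at ωB97M-V/def2-TZVP//B3LYP-D3(BJ)/def2-SVP in the gas phase, came out 0.7 kcal/mol too small, which counts as a hit. Between the two members, the barrier in electronic energy above the reactant at its lowest located minimum at ωB97M-V/def2-TZVP//B3LYP-D3(BJ)/def2-SVP in the gas phase of the 4-chlorophenyl member lies 2.2 kcal/mol below that of the 2-fluorophenyl member.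

Next come the two transition states. By bond order is meant the Wiberg bond order in the IAO basis, by charge the IAO charge, at B3LYP-D3(BJ)/def2-SVP. The group that was changed stands on C8. The bonds to ask about are C8-O3, then C7-C5. At the transition state of the 4-chlorophenyl member, C8-O3 is further along than C7-C5. Turning to the other member, at the transition state of the 2-fluorophenyl member, C7-C5 is less advanced than C8-O3. Along the path, the transition state is central in both members. For the progress of the bonds and the charges on the reacting atoms, the two members are about the same in the share of its change in bond order that C7-C5 has made, the share of its change in bond order that C8-O3 has made, the charge on C7, the charge on C8, the charge on O3 and the charge on C5, all at the transition state.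

The step ends in carbon dioxide and the alkene, and the reaction energy in electronic energy between the separate, relaxed molecules of the two sides at ωB97M-V/def2-TZVP//B3LYP-D3(BJ)/def2-SVP in the gas phase for the 2-fluorophenyl member, -9.2 kcal/mol, is higher than that for the 4-chlorophenyl member, -10.7 kcal/mol. Back at the barriers, the barrier in electronic energy above the reactant at its lowest located minimum at B3LYP-D3(BJ)/def2-SVP in the gas phase for the 2-fluorophenyl member, 29.7 kcal/mol, is higher than that for the 4-chlorophenyl member, 27.0 kcal/mol.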